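In `Fc1c(F)c(F)c(C[S:6][O:1][CH2:8][C:7]#[CH:3])c(F)c1F>>Fc1c(F)c(F)c(C[S@@:6]([CH:3]=[C:7]=[CH2:8])=[O:1])c(F)c1F`, the sulfur S6 carries a pentafluorobenzyl group and is bonded to O1. O1 in turn sits on the methylene carbon C8, and C8 stands next to the alkyne carbon C7, whose partner C3 is the terminal alkyne carbon with its hydrogen. On the right, S6 is bonded to C3 and doubly bonded to O1, and C3, C7 and C8 make up an allene.

Which bonds change? C3-S6 forms and C8-O1 breaks. C7-C8 rises to a double bond, and O1-S6 rises to a double bond as well. The triple bond C3-C7 becomes a double bond. At the transition state the reacting atoms form a ring of five atoms.

The step drawn here, read from left to right, is a [2,3]-sigmatropic rearrangement of a propargylic sulfenate to an allenyl sulfoxide.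

Which way should the energy run? The forecaster reasoned that a weak sulfur-oxygen single bond and a weak carbon-oxygen bond would be traded for a strong sulfinyl bond and a new carbon-sulfur bond. It expected the cost of making an allene from an alkyne to be outweighed by that gain. The step should therefore run clearly downhill.

How high should the climb be? The forecaster judged that the compact cyclic transition state would allow a ready rearrangement. It reasoned that the lone pair on sulfur would be well placed to reach C3. The forecaster thought the pentafluorobenzyl group would make sulfur a little less nucleophilic and raise the barrier slightly.

Now the calculation takes over. The level is ωB97M-V/def2-TZVP//B3LYP-D3(BJ)/def2-SVP in the gas phase and the energies are given in electronic energy, unless something else is named; a barrier is counted from the reactant at its lowest located minimum. The calculation finds a barrier in electronic energy above the reactant at its lowest located minimum at ωB97M-V/def2-TZVP//B3LYP-D3(BJ)/def2-SVP in the gas phase that comes to 23.6 kcal/mol. The blind forecast of 18.0 kcal/mol for the barrier in electronic energy above the reactant at its lowest located minimum at ωB97M-V/def2-TZVP//B3LYP-D3(BJ)/def2-SVP in the gas phase was 5.6 kcal/mol too low.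

What happens to that climb under other methods? The same structures can be evaluated with other functionals and basis sets. On the geometries optimised at B3LYP-D3(BJ)/def2-SVP, the saddle point's and those of the minima on both sides, the barrier in electronic energy above the reactant at its lowest located minimum in the gas phase comes to 21.0 kcal/mol at B3LYP-D3(BJ)/def2-SVP, 19.0 kcal/mol at B3LYP-D3(BJ)/6-31G(d), 26.5 kcal/mol at ωB97X-D/6-311+G(d,p), 28.1 kcal/mol at ωB97X-D/def2-SVP and 23.6 kcal/mol at ωB97M-V/def2-TZVP.

How far does each method stand from the one that made the geometries? In electronic energy in the gas phase, the change from B3LYP-D3(BJ)/def2-SVP to B3LYP-D3(BJ)/6-31G(d)//B3LYP-D3(BJ)/def2-SVP lowers the barrier, counted from the reactant at its lowest located minimum, by 2.0 kcal/mol. The first of the other two functional and basis pairs comes next. In electronic energy in the gas phase, the change from B3LYP-D3(BJ)/def2-SVP to ωB97X-D/6-311+G(d,p)//B3LYP-D3(BJ)/def2-SVP raises the barrier, counted from the reactant at its lowest located minimum, by 5.5 kcal/mol. The same functional with the smaller basis set remains. In electronic energy in the gas phase, the change from B3LYP-D3(BJ)/def2-SVP to ωB97X-D/def2-SVP//B3LYP-D3(BJ)/def2-SVP raises the barrier, counted from the reactant at its lowest located minimum, by 7.1 kcal/mol.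

What does a surrounding continuum do to the climb? Going from the gas phase to a conductor-like polarizable continuum model of acetonitrile at B3LYP-D3(BJ)/def2-SVP, in electronic energy, moves the barrier, counted from the reactant at its lowest located minimum, by 0.2 kcal/mol, which counts as about the same. Going from the gas phase to the SMD (solvation model based on density) continuum model of acetonitrile at B3LYP-D3(BJ)/def2-SVP, in electronic energy, moves the barrier, counted from the reactant at its lowest located minimum, by 0.2 kcal/mol, which counts as about the same. The other solvent comes next. Going from the gas phase to a conductor-like polarizable continuum model of toluene at B3LYP-D3(BJ)/def2-SVP, in electronic energy, moves the barrier, counted from the reactant at its lowest located minimum, by 0.1 kcal/mol, which counts as about the same, and going from the gas phase to the SMD (solvation model based on density) continuum model of toluene at B3LYP-D3(BJ)/def2-SVP, in electronic energy, moves the barrier, counted from the reactant at its lowest located minimum, by 0.1 kcal/mol, which counts as about the same.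

Where does the step lead?

The path has a -4.3 kcal/mol reaction energy in electronic energy between the minima at the two ends of the path at ωB97M-V/def2-TZVP//B3LYP-D3(BJ)/def2-SVP in the gas phase.

The path also shows a 2.4 kcal/mol reaction energy in electronic energy between the minima at the two ends of the path at B3LYP-D3(BJ)/def2-SVP in the gas phase.

The step carries a -4.3 kcal/mol reaction energy in electronic energy between the separate, relaxed molecules of the two sides at ωB97M-V/def2-TZVP//B3LYP-D3(BJ)/def2-SVP in the gas phase.

The blind forecast of -22.0 kcal/mol for the reaction energy in electronic energy between the separate, relaxed molecules of the two sides at ωB97M-V/def2-TZVP//B3LYP-D3(BJ)/def2-SVP in the gas phase was 17.7 kcal/mol too low.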